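On the alkene in `[CH:1]#[N+:7][O-:3].COC(=O)[C:6](Cl)=[CH2:8]>>COC(=O)[C@@:6]1(Cl)[CH:1]=[N:7][O:3][CH2:8]1`, C6 carries a chlorine atom and the methyl ester group, and its neighbour C8 is a methylene end with only hydrogens on it. The other partner is a nitrile oxide with nothing on its carbon but hydrogen: C1 bears one hydrogen and is triple-bonded to N7, N7 carries the formal plus charge, and O3 on the far side of N7 carries the formal minus charge.

Now read across the arrow and see which ends meet. C1 is bonded to C6 in the product, and O3 is bonded to C8. This is a cycloaddition in one orientation: the carbon end of the nitrile oxide meets the alkene carbon that bears the chlorine and the ester, and the oxygen end meets the methylene. Two bonds form, C1-C6 and O3-C8. C1-N7 drops to a double bond, and C6-C8 drops to a single bond. Walking round the product ring from C6 gives C1, N7, O3, C8 and back to C6, five atoms in all. The formal charges on N7 and O3 are gone in the drawn product. The chlorine stays on C6, and the methyl ester stays whole, its carbonyl and its methoxy oxygen untouched by any change as drawn. C6 now has four different groups on it, so the product is chiral, and the drawing shows one mirror image.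

The saddle point of this step has the reacting atoms in a ring of five atoms, with the ester carbonyl s-cis to the reacting C6-C8 double bond.

Each number in a solvent rests on single points at the gas-phase geometries, in electronic energy at B3LYP-D3(BJ)/def2-SVP, and is set against the gas phase; the barrier is counted from the complex of the two partners; up to 0.5 kcal/mol counts as about the same. For this cycloaddition the calculation gives a barrier of 16.5 kcal/mol in the gas phase. Acetonitrile raises the barrier by 0.4 kcal/mol in the conductor-like model and lowers it by 0.1 kcal/mol in SMD: both count as about the same as in the gas phase. Toluene raises the barrier by 0.2 kcal/mol in the conductor-like model and leaves it unchanged to the tenth of a kcal/mol in SMD: both count as about the same as in the gas phase. Acetonitrile and toluene leave the barrier about where the other does, 0.2 kcal/mol apart, both in the conductor-like model. Charges are IAO charges.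

The labelled atoms are C1, N7 and O3 of the nitrile oxide and C6 and C8 of the alkene; at them C1-C6 and O3-C8 form, C1-N7 drops to a double bond, C6-C8 drops to a single bond, and N7-O3 is drawn as a single bond on both sides.

Signs aside, the labelled atoms bear 0.27 e less charge at the transition state than at the reactant end of the path. In every 100 steps computed alike whose labelled atoms bear over 0.10 e less charge, signs aside, at the transition state, acetonitrile in the conductor-like model lowers the barrier in 31, raises it in 33 and leaves it about the same in 36: this step belongs to the 36 with about the same barrier; in SMD acetonitrile leaves this step's barrier about the same.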